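In `FC(F)(F)O[c:7]1nc[cH:4][n:6][n:8]1.CC(C)(OC(F)(F)F)[C:1]#[CH:9]>>CC(C)(OC(F)(F)F)[c:1]1[cH:4]cn[c:7](OC(F)(F)F)[cH:9]1.[N:6]#[N:8]`, the bonds to be made are C7-C9 and C4-C1, and the bonds to be broken are C7-N8 and N6-C4. The step drawn here, read from left to right, is a Diels-Alder reaction of a triazine or pyridazine with an alkyne in which dinitrogen leaves in the same kinetic step. From the saddle point the path followed at this level leads down to the aromatic ring and dinitrogen and passes the bicyclic adduct's geometry without stopping at a minimum. The six-membered ring of `FC(F)(F)O[c:7]1nc[cH:4][n:6][n:8]1` is a triazine with three nitrogen atoms: N8 and N6 stand next to each other, and the third nitrogen carries no label. C7 lies between N8 and that unlabelled nitrogen and bears a trifluoromethoxy group, attached through its oxygen. C4 lies between N6 and an unlabelled ring carbon and bears one hydrogen. The second reactant, `[CH:9]#[C:1]C(C)(C)OC(F)(F)F`, is a terminal alkyne in which C1 is triple-bonded to C9. C9 bears one hydrogen. C1 bears a carbon that carries two methyl groups and a trifluoromethoxy group. The six-membered ring of the product `CC(C)(OC(F)(F)F)[c:1]1[cH:4]cn[c:7](OC(F)(F)F)[cH:9]1` is a pyridine, made up of C7, C9, C1, C4, the unlabelled carbon and the unlabelled nitrogen. C9-C1, a triple bond in the alkyne, is a ring bond of the pyridine. C9, with its hydrogen, stands between the two substituted carbons C7 and C1. N8 and N6 leave as `[N:6]#[N:8]`, in which N8-N6 is a triple bond. One level serves throughout, B3LYP-D3(BJ)/def2-SVP, and the energies are electronic; barriers are heights above the separated molecules; nothing was optimised in a solvent model: the gas-phase geometries are kept, and the energy in such a model is computed on them as they are. The barrier of this step is 18.4 kcal/mol in a conductor-like polarizable continuum model of acetonitrile, 19.2 kcal/mol in the SMD (solvation model based on density) continuum model of acetonitrile; that makes a shift of +0.8 kcal/mol. Across the 208 steps counted in this class, the barrier shifts by a median of +0.9 kcal/mol, in eight of ten steps by +0.4 kcal/mol to +1.4 kcal/mol; this step is one of the counted; it lies within that span. Where a further step of this class comes in, the barrier in the conductor-like model of acetonitrile plus 0.9 kcal/mol serves as the estimate of the one in the SMD model of acetonitrile, in most cases within 0.5 kcal/mol, the span's greatest distance from the median; the margin is as wide as the shift scatters in the class and says nothing of a model's accuracy; more than half of the median shift is margin here (0.5 kcal/mol of 0.9 kcal/mol): the direction carries to a further step, the size much less so. On the present step 18.4 kcal/mol plus 0.9 kcal/mol comes out at 19.3 kcal/mol, beside 19.2 kcal/mol computed in the SMD model of acetonitrile; the two lie 0.1 kcal/mol apart, inside the margin; the barrier in the conductor-like model of acetonitrile, left as it is, lies 0.8 kcal/mol from the value computed in the SMD model of acetonitrile.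

How often such an estimate holds was counted on some computed cases of the class; for further cases it may hold less often.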